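I look at what sits on the reacting atoms in `CC(=O)[N-:3][N+:1](C)=[CH2:6].Brc1ccc([C:8]#[CH:5])cc1>>CC(=O)[N:3]1[N:1](C)[CH2:6][C:8](c2ccc(Br)cc2)=[CH:5]1`. N3 carries the acetyl group and a formal negative charge. N1, bonded to N3, carries a methyl group and a formal positive charge. N1 is double-bonded to C6, a methylene end. On the other partner, C8 carries the bromophenyl group and C5 carries a hydrogen. C8 and C5 share a triple bond. Now the bonds. Two bonds form: C6-C8 and N3-C5. C6-N1 drops to a single bond. C8-C5 stands as a double bond in the product. The product has a ring of five atoms. The step drawn here, read from left to right, is a 1,3-dipolar cycloaddition of an azomethine imine to an alkyne.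

I commit to one set of structures. The saddle point and the minima on both sides were optimised at B3LYP-D3(BJ)/def2-SVP. Every other level I use is a single point on those structures. The level is B3LYP-D3(BJ)/def2-SVP in the gas phase, the energies are given in electronic energy and a barrier is counted from the separated molecules, unless something else is named. Three things are open. What does each other level do to the barrier? How high is the barrier at each level? What is the reaction energy at each level?

I take the shifts one level at a time. I keep the functional of the geometry's level and swap the basis set. Set against B3LYP-D3(BJ)/def2-SVP, B3LYP-D3(BJ)/6-31G(d)//B3LYP-D3(BJ)/def2-SVP moves the barrier, counted from the separated molecules, by 0.2 kcal/mol: the two values count as about the same; both barriers are in electronic energy in the gas phase. Same functional, next basis set. Set against B3LYP-D3(BJ)/def2-SVP, B3LYP-D3(BJ)/def2-TZVP//B3LYP-D3(BJ)/def2-SVP raises the barrier, counted from the separated molecules, by 3.6 kcal/mol; both barriers are in electronic energy in the gas phase. Now I switch to the other functional, with the basis set I tried first. Set against B3LYP-D3(BJ)/def2-SVP, M06-2X/6-31G(d)//B3LYP-D3(BJ)/def2-SVP raises the barrier, counted from the separated molecules, by 2.8 kcal/mol; both barriers are in electronic energy in the gas phase. I keep that functional and take the remaining basis set. Set against B3LYP-D3(BJ)/def2-SVP, M06-2X/def2-TZVP//B3LYP-D3(BJ)/def2-SVP raises the barrier, counted from the separated molecules, by 5.7 kcal/mol; both barriers are in electronic energy in the gas phase.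

The shifts are done. I write down the barriers themselves in the same order, with the geometry's own level in front. Keeping the structures of the saddle point and of the minima on both sides as B3LYP-D3(BJ)/def2-SVP gave them, the barrier in electronic energy above the separated molecules in the gas phase is 8.0 kcal/mol at B3LYP-D3(BJ)/def2-SVP, 7.8 kcal/mol at B3LYP-D3(BJ)/6-31G(d), 11.6 kcal/mol at B3LYP-D3(BJ)/def2-TZVP, 10.8 kcal/mol at M06-2X/6-31G(d) and 13.7 kcal/mol at M06-2X/def2-TZVP.

The reaction energy is the last open question, and I keep the same order. I start with a -66.3 kcal/mol reaction energy at B3LYP-D3(BJ)/def2-SVP in the gas phase, in electronic energy, between the separate, relaxed molecules of the two sides. Next I note a -66.1 kcal/mol reaction energy at B3LYP-D3(BJ)/6-31G(d)//B3LYP-D3(BJ)/def2-SVP in the gas phase, in electronic energy, between the separate, relaxed molecules of the two sides. Then comes a -57.8 kcal/mol reaction energy at B3LYP-D3(BJ)/def2-TZVP//B3LYP-D3(BJ)/def2-SVP in the gas phase, in electronic energy, between the separate, relaxed molecules of the two sides. After that I have a -68.4 kcal/mol reaction energy at M06-2X/6-31G(d)//B3LYP-D3(BJ)/def2-SVP in the gas phase, in electronic energy, between the separate, relaxed molecules of the two sides. I close with a -61.5 kcal/mol reaction energy at M06-2X/def2-TZVP//B3LYP-D3(BJ)/def2-SVP in the gas phase, in electronic energy, between the separate, relaxed molecules of the two sides.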